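`O=C(O)c1c(C)c(c(C)cc1)NC(c1n[c:1]([N:7]2[CH2:3][C@H:8]([CH2:5]O)[CH2:4][CH2:6][CH2:2]2)[cH:9]cc1C)=O`

The part that moves is the piperidine ring, which runs from N7 through C2, C6, C4, C8 and C3 and back to N7. Here is the whole molecule: `O=C(O)c1c(C)c(c(C)cc1)NC(c1n[c:1]([N:7]2[CH2:3][C@H:8]([CH2:5]O)[CH2:4][CH2:6][CH2:2]2)[cH:9]cc1C)=O`. One drawing serves every point along the path. No bond forms or breaks: this is a piperidine ring moving out of its chair. Of the ring carbons, C2, C3, C4 and C6 carry only hydrogens. C8 is the stereocentre and holds a hydroxymethyl group through the bond C8-C5. N7 ties the ring to a pyridine through the bond C1-N7, with the pyridine nitrogen on one side of C1 and C9 on the other. Further round the pyridine sit a methyl group and a carboxamide, whose nitrogen leads to a benzene ring bearing methyl groups and a carboxylic acid. These outer parts ride along while the ring folds. The origin of both energies and geometries is OrbMol v2, a neural network potential.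

The drawing leaves several matters open. Which way does the hydroxymethyl group point from the ring? What shape does the ring hold at each end of the step, and how deeply is it puckered along the way? Does N7 stay pyramidal or lie flat, and does the pyridine stay in line with it? What does the step cost?

In the chair, C5 on C8 is equatorial. The ring begins as a chair and finishes as a twist-boat. In the chair the total pucker of the ring is 0.55 Å, at the saddle point 0.62 Å, in the twist-boat 0.74 Å.

Now look at N7 and its bond to the pyridine. At the transition state the sum of the three bond angles at N7 comes to 359°; it is about 350° in the chair and about 360° in the twist-boat. The tilt about C1-N7, counted from flat, measures about 5° at the transition state.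

The potential approximates ωB97M-V in def2-TZVPD. With the shapes in hand, we can turn to the energies. Gas-phase electronic energy is meant, counted from the starting form. The ring has to cross a barrier of 4.7 kcal/mol. The path was followed from one initial conformer. The step ends 3.3 kcal/mol above its start. The twist-boat is held in place by a return barrier of 1.4 kcal/mol. This is the first leg of a ring inversion; the way on to the other chair was not computed.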